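`FC(F)(F)[C:8]#[N+:3][O-:1].C[C:6](C)=[CH:4]C=O`

Both reactions use the same nitrile oxide, `[O-:1][N+:3]#[C:8]C(F)(F)F`, with a trifluoromethyl group on C8 and the oxygen O1 on N3. Its partner is an alkene with two methyl groups on C6 and one group on C4: a formyl group in `C[C:6](C)=[CH:4]C=O` and a chlorine in `C[C:6](C)=[CH:4]Cl`. C8 has to bond to C6 and O1 to C4, and C6-C4 drops to a single bond while C8-N3 drops from a triple to a double bond. The products, `C[C:6]1(C)[C:8](C(F)(F)F)=[N:3][O:1][C@H:4]1C=O` and `C[C:6]1(C)[C:8](C(F)(F)F)=[N:3][O:1][C@@H:4]1Cl`, each have a ring of five atoms. The one group that changes sits directly on C4, an atom that gains a bond. C6, right next to it, gains the other new bond.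

From these structures one would expect the trifluoromethyl group to leave C8 electron-poor. The forecaster reasoned that chlorine would pull density from C4 and leave C6 as the nucleophilic end of the alkene. The polarity of the chloro partners should then line up with the bonds that form. The formyl group should instead draw density from C6 and make it electrophilic. The forecaster judged that meeting the electrophilic C8 there would be a mismatch. It expected a further price for breaking the conjugation of the double bond with the carbonyl as the ring closes. The forecaster expected the chloro alkene to have the lower barrier and guessed a size for the gap.

Now the energies. The level is ωB97M-V/def2-TZVP//B3LYP-D3(BJ)/def2-SVP in the gas phase and the energies are given in electronic energy, unless something else is named; a barrier is counted from the separated molecules. On the order of the two members, the blind forecast that the chloro member would have the lower barrier does not hold: the barrier in electronic energy above the separated molecules at ωB97M-V/def2-TZVP//B3LYP-D3(BJ)/def2-SVP in the gas phase for the chloro member, 15.6 kcal/mol, is higher than that for the formyl member, 13.8 kcal/mol. With chloro in place of formyl on C4, the barrier in electronic energy above the separated molecules at ωB97M-V/def2-TZVP//B3LYP-D3(BJ)/def2-SVP in the gas phase of the chloro member lies 1.8 kcal/mol above that of the formyl member. The blind forecast of 2.0 kcal/mol for the gap by which the chloro member would lie below the other, both barriers taken in electronic energy above the separated molecules at ωB97M-V/def2-TZVP//B3LYP-D3(BJ)/def2-SVP in the gas phase, came out 3.8 kcal/mol too large.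

Next come the transition states. The changed group sits on C4, and the new bond there is O1-C4. Bond orders are Wiberg bond orders in the IAO basis, at B3LYP-D3(BJ)/def2-SVP. The two members are about the same in the O1-C4 distance, the share of its change in bond order that C8-C6 has made and the share of its change in bond order that O1-C4 has made, all at the transition state.

The new bond at C6 is the one to look at next. The optimised structures show a C8-C6 distance of 2.16 Å at the transition state of the formyl member and a C8-C6 distance of 2.19 Å at the transition state of the chloro member. The transition state is early in both members.

Then there is the end of the step, the two ring products. The reaction energy in electronic energy between the separate, relaxed molecules of the two sides at ωB97M-V/def2-TZVP//B3LYP-D3(BJ)/def2-SVP in the gas phase for the formyl member, -50.7 kcal/mol, is higher than that for the chloro member, -55.5 kcal/mol.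

Back to the barriers once more: the barrier in electronic energy above the separated molecules at B3LYP-D3(BJ)/def2-SVP in the gas phase for the formyl member, 8.3 kcal/mol, is lower than that for the chloro member, 9.8 kcal/mol.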